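Read from the reaction as drawn, `C=[C:4]1[O:6][C:8](=O)[C@@:9]1(C)C(F)(F)F>>C=[C:4]=[O:6].C[C:9](C(F)(F)F)=[C:8]=O`, C9 bears a methyl group and a trifluoromethyl group, C8, bonded to C9, bears a carbonyl oxygen, and C4, also bonded to C9, bears a double-bonded methylene end. The step drawn here, read from left to right, is a [2+2] cycloreversion of a 4-alkylidene beta-lactone to two ketenes.

What is the ring? The reactant holds one four-membered ring, a lactone. Its members, going round, are C4, O6, C8 and C9. O6 links C4 to C8, and C9 joins C8 to C4. C9 is a quaternary stereocentre with four different substituents: the methyl group, the trifluoromethyl group, C8 and C4.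

Which bonds are lost? Two bonds break, and both are ring bonds. C9-C4 breaks between the quaternary carbon and the carbon with the methylene end. C8-O6 breaks between the carbonyl carbon and the ring oxygen. These two bonds share no atom.

Do the substituents take part? The three hydrogens of the methyl group stay on their carbon, the two hydrogens of the methylene end stay on theirs, and the three fluorines stay on the trifluoromethyl carbon.

What is new in the products? The ring is gone, and two molecules stand where one stood. O6-C4 rises to a double bond, which gives `C=[C:4]=[O:6]`, where C4 now bears two double bonds, one to O6 and one to the methylene end. C9-C8 rises to a double bond, which gives `C[C:9](C(F)(F)F)=[C:8]=O`, where C8 now bears two double bonds, one to C9 and one to the carbonyl oxygen. C9 keeps its methyl and trifluoromethyl groups.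

Both barriers are electronic energies in the gas phase, counted from the reactant at its lowest located minimum, on geometries from B3LYP-D3(BJ)/def2-SVP. This step's barrier reads 53.2 kcal/mol at B3LYP-D3(BJ)/def2-SVP and 49.1 kcal/mol at B3LYP-D3(BJ)/def2-TZVP, a move by -4.1 kcal/mol. Over 42 steps of the class, computed alike, that change has a median of -4.1 kcal/mol; its middle eight tenths run from -4.5 kcal/mol to -3.4 kcal/mol: this step lies inside that span. Add the class's median to a barrier at B3LYP-D3(BJ)/def2-SVP: in eight of ten or more of these steps the sum lay within 0.7 kcal/mol of the barrier at B3LYP-D3(BJ)/def2-TZVP; on a next step of the class allow for as much. For this step too the sum came within the allowance: 49.1 kcal/mol, 0.0 kcal/mol from its barrier at B3LYP-D3(BJ)/def2-TZVP; with nothing added the two barriers lie 4.1 kcal/mol apart; this step is itself among the 42 steps counted.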